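A: Two bonds change in `c1ccccc1C#Cc1cc2n(c(=O)cc[n:3]2)cc1.[Br:6][CH2:4]c1ccc(cc1)F>>c1(C#Cc2ccccc2)ccn2c(cc[n+:3]([CH2:4]c3ccc(F)cc3)c2c1)=O.[Br-:6]`: N3-C4 forms and C4-Br6 breaks.

B: What do the drawn structures say about the atoms involved?

A: In the substrate, N3 is a ring nitrogen bonded to two ring carbons. In the product it also carries the methylene carbon C4 of the fluorobenzyl group and bears a formal positive charge, and Br6 appears as bromide. The step is an SN2 attack on an alkyl halide by the ring nitrogen of a pyridine-type heteroarene.

B: How large is the barrier? And when somebody quotes one figure for it, which kind of energy is that, and from which zero is it counted?

A: To fix terms, numbers mean gas-phase electronic energy, measured from the separated molecules, where nothing else is named. A neural network potential named OrbMol v2 produced both energies and geometries. On that convention the saddle point carries a 24.0 kcal/mol barrier above the separated molecules, in electronic energy. The path started from a single starting conformer.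

B: Now go from bare electronic energy to free energy. How are the soft vibrations handled?

A: In the treatment after Grimme, the entropy of each vibration lies between that of a harmonic oscillator and that of a free rotor, the softer the vibration the closer to the rotor, while zero-point energy and enthalpy stay harmonic. The same saddle point then carries a 38.7 kcal/mol barrier above the separated molecules, in free energy (Grimme's treatment of low modes, 298 K, 1 atm). The barrier counted from the separate molecules grows by 14.7 kcal/mol when free energy takes the place of electronic energy.

B: The separate molecules are one zero. Which other zero does the reactant side offer, and how far apart do the two lie?

A: The two partners taken as a pair offer the other one, and there the saddle point carries a 29.2 kcal/mol barrier above the partners' complex, in electronic energy. The electronic barrier is 5.2 kcal/mol higher from the complex of both partners than from the separated molecules.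

B: And the free energy from that second zero?

A: It comes to a 30.7 kcal/mol barrier above the complex of both partners, in free energy. The potential imitates ωB97M-V in def2-TZVPD.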